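How high is the barrier of `N#CC1(C#N)CC(=[S:3])C1.Clc1ccc([C:5](=[O:2])[O:4][OH:1])cc1>>N#CC1(C#N)CC(=[S:3]=[O:1])C1.Clc1ccc([C:5]([OH:2])=[O:4])cc1`, and what does that number depend on?

One partner is built on a four-membered carbon ring, and one ring carbon carries two cyano groups. The ring carbon opposite that one holds S3 by a double bond. In the other partner, C5 holds O2 by a double bond and O4 by a single bond. O4 is joined to O1, and O1 carries H1. C5 stands on a benzene ring, with a chlorine on the ring carbon across from it. As drawn, S3-O1 and H1-O2 form, while O1-H1 and O1-O4 break.

As drawn, from left to right, this step is an oxidation of a thiocarbonyl compound at sulfur to a sulfine (a thiocarbonyl oxide) by a peracid.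

From these structures one would expect S3 to attack O1 in a single cyclic arrangement. The forecaster reasoned that the absence of a charged intermediate would keep the barrier down. The cyano groups were expected to make S3 a poorer nucleophile and to raise the barrier. The chlorine was expected to help the acid part leave and to lower the barrier. The forecaster judged that the soft sulfur with its high lone pairs should react more readily than an ordinary sulfide. The loss of the weak peroxide bond and the gain of a strong sulfur-oxygen bond should release much energy. The swap of one acid hydroxyl for another should be roughly neutral. A sulfur already doubly bonded to carbon should make the gain smaller than in a sulfide oxidation.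

The numbers need a convention: unless something else is named, an energy here is an electronic energy at ωB97M-V/def2-TZVP on geometries from B3LYP-D3(BJ)/def2-SVP in the gas phase and a barrier is counted from the separated molecules. The step has a barrier that comes to 18.6 kcal/mol in electronic energy above the separated molecules at ωB97M-V/def2-TZVP//B3LYP-D3(BJ)/def2-SVP in the gas phase.

The blind forecast of 13.0 kcal/mol for the barrier in electronic energy above the separated molecules at ωB97M-V/def2-TZVP//B3LYP-D3(BJ)/def2-SVP in the gas phase was 5.6 kcal/mol too low.

The complex of the two partners offers a second starting point. Counted from there, the step has a barrier that comes to 24.4 kcal/mol in electronic energy above the complex of the two partners at ωB97M-V/def2-TZVP//B3LYP-D3(BJ)/def2-SVP in the gas phase.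

The next question is the level of theory. The barrier in electronic energy above the separated molecules in the gas phase, always with the saddle point and the minima on both sides as optimised at B3LYP-D3(BJ)/def2-SVP, comes to 7.1 kcal/mol at B3LYP-D3(BJ)/def2-SVP, 17.7 kcal/mol at ωB97X-D/def2-SVP, 18.6 kcal/mol at ωB97X-D/def2-TZVP and 18.6 kcal/mol at ωB97M-V/def2-TZVP. Two comparisons start from the level of the geometries. In the first, from B3LYP-D3(BJ)/def2-SVP to ωB97X-D/def2-SVP//B3LYP-D3(BJ)/def2-SVP the barrier, counted from the separated molecules, rises by 10.6 kcal/mol; both barriers are in electronic energy in the gas phase. In the second, from B3LYP-D3(BJ)/def2-SVP to ωB97X-D/def2-TZVP//B3LYP-D3(BJ)/def2-SVP the barrier, counted from the separated molecules, rises by 11.5 kcal/mol; both barriers are in electronic energy in the gas phase.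

What remains is where the step leads. The step has a reaction energy of -45.8 kcal/mol in electronic energy between the separate, relaxed molecules of the two sides at ωB97M-V/def2-TZVP//B3LYP-D3(BJ)/def2-SVP in the gas phase.

The blind forecast of -42.0 kcal/mol for the reaction energy in electronic energy between the separate, relaxed molecules of the two sides at ωB97M-V/def2-TZVP//B3LYP-D3(BJ)/def2-SVP in the gas phase was 3.8 kcal/mol too high.

The path has a reaction energy of -53.2 kcal/mol in electronic energy between the minima at the two ends of the path at ωB97M-V/def2-TZVP//B3LYP-D3(BJ)/def2-SVP in the gas phase. It also has a reaction energy of -41.8 kcal/mol in electronic energy between the minima at the two ends of the path at B3LYP-D3(BJ)/def2-SVP in the gas phase.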